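What has to change in `N[N@@H+:3]([O-:5])[CH3:4]>>N[NH:3][O:5][CH3:4]`, and how high is the barrier of that step?

Two bonds change: C4-O5 has to be made and C4-N3 has to be broken. In this step a carbon-oxygen bond forms and a carbon-nitrogen bond breaks; the steps of its class, steps that start from one molecule, taken from a public data set and computed anew, all share this pattern of bonds between the same elements. The class takes in which changing bonds share an atom and leaves out all else in a structure; in size the members go up to 10 non-hydrogen atoms.

Start with the reactant, `[CH3:4][N@@H+:3](N)[O-:5]`. It has four non-hydrogen atoms: one carbon, two nitrogens and one oxygen. At its centre stands N3, which carries four substituents as drawn: the methyl carbon C4, the oxygen O5, an amino group and one hydrogen. N3 bears a formal positive charge, and the drawing specifies its configuration. O5 is bonded to N3 alone and bears a formal negative charge, so the two charges sit on neighbouring atoms and the molecule as a whole is neutral. C4 carries three hydrogens, and N3 is its one non-hydrogen neighbour. C4 is the atom that both changing bonds share: N3 has to give this carbon up and O5 has to take it on. What is new in the product, `[CH3:4][O:5][NH:3]N`, is the C4-O5 bond, which makes C4 the carbon of a methoxy group on N3. O5 is now neutral with two bonds, to N3 and C4, and N3 is neutral with three: to O5, the amino nitrogen and its hydrogen.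

The two barriers are taken from the minimum at the reactant end of the path; one level serves throughout, B3LYP-D3(BJ)/def2-SVP in the gas phase, for geometries and harmonic frequencies too; in this class one molecule passes through the saddle point. At absolute zero the vibrations still hold energy, the zero-point energy; its change up to the saddle point corrects the electronic barrier. The electronic barrier of this step, 64.2 kcal/mol, becomes 61.8 kcal/mol with zero-point energy: the correction amounts to -2.4 kcal/mol. Among 137 steps of this class the correction runs from -2.7 kcal/mol to -0.9 kcal/mol in four cases of five, with -2.1 kcal/mol as its median; the step told here lies inside that range. For a further step of the class: its electronic barrier less 2.1 kcal/mol, margin 1.2 kcal/mol: enough in at least four of five counted steps. What the median correction gives here, 62.1 kcal/mol, misses the computed 61.8 kcal/mol by 0.3 kcal/mol: inside the margin.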